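`C[C:6](=[S:1])[O:3][c:9]1ccccc1-c1ccccc1>>C[C:6]([S:1][c:9]1ccccc1-c1ccccc1)=[O:3]`

`C[C:6](=[S:1])[O:3][c:9]1ccccc1Oc1ccccc1>>C[C:6]([S:1][c:9]1ccccc1Oc1ccccc1)=[O:3]`

The two reactions shown share their class: either one, taken from left to right as drawn, is a 1,3 shift of an aryl group from oxygen to sulfur in O-aryl thiono compounds.

Both reactions are built on the same core: a carbon, C6, that carries a methyl group, and a benzene ring attached through its carbon C9. On the left-hand side of each, C6 has a double bond to sulfur, S1, and a single bond to oxygen, O3, and O3 links C6 to C9. S1 is the end atom there, bonded to C6 alone. On the right-hand side of each, S1 links C6 to C9, and O3 is the end atom, bonded to C6 alone. Reading from left to right, C9-S1 forms and C9-O3 breaks. C6-S1 drops to a single bond, and O3-C6 rises to a double bond.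

The group that changes stands on the ring carbon next to C9. In the phenyl member, that ring carbon carries a second benzene ring, bonded directly, carbon to carbon. In the phenoxy member, it carries a second benzene ring through an oxygen atom, and this oxygen is a separate atom from O3. On the left-hand side of either member, the group is therefore next to the carbon bearing O3; on the right-hand side, it is next to the carbon bearing S1. In both members, it stands on none of the atoms whose bonds change.

Gas phase and electronic energy are common to the four reaction energies; the structures of reactants and products were optimised once, at B3LYP-D3(BJ)/def2-SVP, and both levels use them; reaction energies are ranked with their signs, the more negative being the lower, and not ranked at 1.0 kcal/mol or less apart; right-hand side less left-hand side, taken between the reactant and the product, each at its lowest located minimum: that is either member's reaction energy.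

The phenyl member has a reaction energy of -9.5 kcal/mol at M06-2X/def2-TZVP, the phenoxy member one of -11.6 kcal/mol; the phenoxy member's reaction energy is the lower of the two, by 2.1 kcal/mol.

At ωB97M-V/def2-TZVP the phenyl member shows a reaction energy of -10.9 kcal/mol, the phenoxy member one of -13.3 kcal/mol; the two differ by 2.4 kcal/mol, with the phenoxy member the lower.

The phenoxy member's reaction energy less the phenyl member's equals the energy of an exchange on paper, in which the phenoxy member's reaction runs forwards and the phenyl member's backwards.

The step from M06-2X/def2-TZVP to ωB97M-V/def2-TZVP changes the reaction energy of the phenyl member by -1.4 kcal/mol and that of the phenoxy member by -1.7 kcal/mol; the difference was -2.1 kcal/mol and becomes -2.4 kcal/mol: a change of 0.3 kcal/mol.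

In this class, where 160 pairs of 145 reactions are counted, the median sizes are 1.3 kcal/mol for the shift of a reaction energy and 0.1 kcal/mol for the change of a difference; in eight pairs out of ten the change stays at 0.2 kcal/mol or less; a lower member is named at M06-2X/def2-TZVP in 52 pairs; at ωB97M-V/def2-TZVP that member stays lower in 50, gives way in none, and the call is too close in 2; this pair is one of the pairs counted for the class.

If a further pair from the class is to be judged, estimate the difference at ωB97M-V/def2-TZVP by the one at M06-2X/def2-TZVP; eight times out of ten the two lie within 0.2 kcal/mol; the ranking is kept in 50 of 52 ranked pairs; a difference changes by 0.1 kcal/mol in the median, a reaction energy on its own shifts by 1.3 kcal/mol: at least twice as much; the accuracy of either level is not what these counts test.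

This pair's own difference changes by 0.3 kcal/mol between the two settings, outside the rule's 0.2 kcal/mol; and the phenoxy member keeps the lower reaction energy from M06-2X/def2-TZVP to ωB97M-V/def2-TZVP.

How often such an estimate holds was counted on some computed cases of the class; for further cases it may hold less often.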